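Here is the step on the board, and you start with what sits at the reacting atoms: `[F:3][C:9][F:6].CC(C)(c1cc(F)cc(F)c1)[C:8]#[CH:5]>>CC(C)(c1cc(F)cc(F)c1)[C:8]1=[CH:5][C@:9]1([F:3])[F:6]`. The step drawn here, read from left to right, is an addition of a singlet carbene to an alkyne (a cyclopropene forms).

What do you have on the left? Two molecules. The carbene `[F:3][C:9][F:6]` is a single carbon, C9, with two fluorine atoms on it, F3 and F6, and no other neighbour. The alkyne `[CH:5]#[C:8]C(C)(C)c1cc(F)cc(F)c1` ends in C5, which bears one hydrogen. C8, the partner of C5 in the triple bond, bears a carbon with four neighbours: C8 itself, two methyl groups and an aryl ring. That ring is a phenyl ring with two fluorine atoms, each meta to the point of attachment.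

And on the right? One molecule, `CC(C)(C1=CC1(F)F)c1cc(F)cc(F)c1`, the cyclopropene. Its ring has three members, all of them carbon. Is there a by-product? No: every atom of the two molecules on the left stands in the one molecule on the right.

Which bonds are new? Two of them: C9-C5 forms, and C9-C8 forms. Which are gone? None: C5-C8 is drawn as a triple bond on the left and as a double bond on the right. What does C9 have around it in the product? Four neighbours: F3, F6, C5 and C8.

Reaction energies are differences between the separate, relaxed molecules of the two sides; the comparison is of electronic energies in the gas phase; the geometries come from B3LYP-D3(BJ)/def2-SVP and stay the same at both levels. From B3LYP/def2-SVP to B3LYP-D3(BJ)/def2-SVP this step's reaction energy goes from -53.9 kcal/mol to -57.6 kcal/mol, a shift of -3.7 kcal/mol. In this class, with 239 steps counted, the shift has its median at -4.7 kcal/mol; -7.8 kcal/mol to -3.3 kcal/mol holds eight of ten; this step is among those counted and lies inside that span. For a further step in this class, the reaction energy at B3LYP-D3(BJ)/def2-SVP is estimated as the one at B3LYP/def2-SVP less 4.7 kcal/mol, with a margin of 3.1 kcal/mol (how far the span above reaches from its median); what the margin covers is the shift's spread among the counted steps, not the error of either level. Worked on this step, -53.9 kcal/mol less 4.7 kcal/mol makes -58.6 kcal/mol; at B3LYP-D3(BJ)/def2-SVP the calculation gives -57.6 kcal/mol; the difference, 1.0 kcal/mol, is inside the margin. On the same geometries the more reliable ωB97M-V/def2-TZVP gives this step a reaction energy of -50.8 kcal/mol.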